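What the forecaster had: the two structures, the bonds that change, the level, the medium and the question. What it lacked: every number of the calculation.

The reaction as drawn: `[H]/N=[CH:9]/[CH:3]=[C:8](/N)O>>N=[C:9]=[CH:3][CH:8](N)O`.

Reading the structures, H9 sits on C9, the imine carbon, and C8 carries the amino and hydroxyl groups. C3 stands between those two carbons. C9-H9 breaks and C8-H9 forms, which moves the hydrogen from one end of the three-carbon chain to the other. C3-C9 rises to a double bond and C8-C3 drops to a single bond. C8 ends up bonded to nitrogen, oxygen, C3 and the former H9.

The forecaster reasoned that the hydrogen would pass over C3 through a tight four-centre arrangement. It reasoned that H9 could not overlap well with both end carbons at once. The forecaster judged that the amino and hydroxyl groups should give no real help, since they would make C8 a poor acceptor for the migrating hydrogen. The forecaster expected an uphill step because the product would trade extended conjugation for a cumulated ketenimine. The forecaster argued that this would push the barrier higher still. The forecaster concluded that the barrier should lie in the range typical of concerted thermal hydrogen shifts of this kind. The forecaster pictured H9 near the midpoint between C9 and C8, with both partial bonds stretched. It argued that the less stable product should leave the forming bond to C8 slightly longer than the breaking bond to C9, but this reasoning runs Hammond's postulate backwards: a less stable product by itself favours a later saddle point, with a shorter forming bond. It concluded that the saddle point should be central.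

Now the calculation. The path has a single stage, and its saddle point has a single imaginary frequency of 1215i cm-1.

For the energies: unless something else is named, an energy here is an electronic energy at ωB97M-V/def2-TZVP on geometries from B3LYP-D3(BJ)/def2-SVP in the gas phase, and a barrier is counted from the minimum at the reactant end of the path. For the step as a whole, the calculation arrives at an 18.9 kcal/mol reaction energy in electronic energy between the minima at the two ends of the path at ωB97M-V/def2-TZVP//B3LYP-D3(BJ)/def2-SVP in the gas phase.

The climb to the saddle point is the next question. On the geometries optimised at B3LYP-D3(BJ)/def2-SVP, the saddle point's and those of the minima on both sides, the barrier in electronic energy above the minimum at the reactant end of the path in the gas phase comes to 69.1 kcal/mol at B3LYP-D3(BJ)/def2-SVP, 72.6 kcal/mol at M06-2X/def2-TZVP and 71.6 kcal/mol at ωB97M-V/def2-TZVP. The blind forecast of 75.0 kcal/mol for the barrier in electronic energy above the minimum at the reactant end of the path at ωB97M-V/def2-TZVP//B3LYP-D3(BJ)/def2-SVP in the gas phase came out 3.4 kcal/mol too high.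

Bond lengths next, beginning with the carbon that gives up the hydrogen: the path runs from a C9-H9 distance of 1.12 Å at the reactant end of the path to a C9-H9 distance of 1.48 Å at the transition state. The forecast of 1.40 Å for C9-H9 came out 0.08 Å too short, which counts as a hit.

The receiving carbon finishes with a C8-H9 distance of 1.12 Å at the product end of the path and passes on its way through a C8-H9 distance of 1.56 Å at the transition state. The forecast of 1.48 Å for C8-H9 came out 0.08 Å too short, which counts as a hit. Side by side, C8-H9 at the transition state, 1.56 Å, is longer than C9-H9, 1.48 Å.

Back to the motion of H9 over C3: C9-H9 makes up 53% of the stretching of the two forming and breaking bonds in the imaginary mode, and C8-H9 makes up 47% of the stretching of the two forming and breaking bonds in the imaginary mode.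

By bond order is meant the Wiberg bond order in the IAO basis, by charge the IAO charge, at B3LYP-D3(BJ)/def2-SVP. The migrating hydrogen goes from H9 with a charge of 0.06 e at the reactant end of the path to H9 with a charge of -0.04 e at the transition state. Its old partner goes from C9 with a charge of 0.04 e at the reactant end of the path to C9 with a charge of 0.16 e at the transition state.

The two partial carbon-hydrogen bonds appear in the optimised structure as C9-H9 with a bond order of 0.42 and C8-H9 with a bond order of 0.38. The carbon chain between their ends shows C3-C9 with a bond order of 1.54 beside C8-C3 with a bond order of 1.07.

How far has each bond come? C9-H9 has made 54% of its change in bond order, and C8-H9 has made 42% of its change in bond order. On average the two forming and breaking bonds stand at 48% of their change in bond order. The blind forecast that the transition state would be central holds: the saddle point is central.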